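What sits on the reacting atoms of `O=c1o[cH:4][cH:1][cH:5][cH:3]1.c1ccc(C[CH:9]=[CH2:2])cc1>>O=C1O[C@H:4]2[CH:1]=[CH:5][C@@H:3]1[C@H:9](Cc1ccccc1)[CH2:2]2`? In the six-membered ring of the pyrone, C4 carries the ring oxygen and C3 stands next to the carbonyl carbon. C1 and C5 lie between them, each with one hydrogen. On the alkene, C9 carries the benzyl group and C2 is a methylene end. C3-C9 and C4-C2 form, C1-C5 rises to a double bond, and C1-C4, C3-C5 and C9-C2 drop to single bonds. The step drawn here, read from left to right, is a Diels-Alder reaction of a 2-pyrone with an alkene.

What should such a pair cost? The forecaster judged the diene a poor one. It reasoned that the pyrone ring has some cyclic delocalization from the ring oxygen into the carbonyl, and that this would be lost as C3 and C4 turn tetrahedral. The forecaster thought the dienophile unactivated too, with no conjugating acceptor on the benzyl-bearing C9. It expected a barrier above that of an activated pair because both partners were unactivated. For the reaction energy, the forecaster reasoned that two pi bonds becoming two sigma bonds should release energy. It thought that part of the gain would be spent on breaking the ring's delocalization and on building the bicyclic lactone. It expected an exothermic step all the same.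

What exactly is being counted, though? Unless the sentence names something else, read every energy as electronic energy at ωB97M-V/def2-TZVP on geometries from B3LYP-D3(BJ)/def2-SVP in the gas phase and every barrier as measured from the separated molecules. How high is the saddle point on that convention? The calculation finds a barrier of 20.6 kcal/mol in electronic energy above the separated molecules at ωB97M-V/def2-TZVP//B3LYP-D3(BJ)/def2-SVP in the gas phase. The blind forecast of 27.0 kcal/mol for the barrier in electronic energy above the separated molecules at ωB97M-V/def2-TZVP//B3LYP-D3(BJ)/def2-SVP in the gas phase lies 6.4 kcal/mol over the calculated value.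

Is bare electronic energy the whole story? With zero-point energy the saddle point carries a barrier of 22.1 kcal/mol in electronic energy with zero-point energy above the separated molecules at ωB97M-V/def2-TZVP//B3LYP-D3(BJ)/def2-SVP in the gas phase. The enthalpy of activation is the heat content of the saddle point minus that of the separated molecules at a given temperature. In enthalpy the step shows a barrier of 21.5 kcal/mol in enthalpy above the separated molecules at ωB97M-V/def2-TZVP//B3LYP-D3(BJ)/def2-SVP in the gas phase. Going from electronic energy to enthalpy at B3LYP-D3(BJ)/def2-SVP in the gas phase moves the barrier, counted from the separated molecules, by 0.9 kcal/mol: the two values count as about the same.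

Free energy is the next kind to ask about, and here the step shows a barrier of 35.3 kcal/mol in free energy (harmonic, 1 atm) above the separated molecules at ωB97M-V/def2-TZVP//B3LYP-D3(BJ)/def2-SVP in the gas phase. Going from electronic energy to free energy (harmonic, 1 atm) at B3LYP-D3(BJ)/def2-SVP in the gas phase raises the barrier, counted from the separated molecules, by 14.7 kcal/mol. What of the low modes? Their treatment brings a barrier of 36.2 kcal/mol in free energy (low modes after Grimme, 1 atm) above the separated molecules at ωB97M-V/def2-TZVP//B3LYP-D3(BJ)/def2-SVP in the gas phase. And the standard state? Its change brings a barrier of 33.4 kcal/mol in free energy (harmonic, 1 M) above the separated molecules at ωB97M-V/def2-TZVP//B3LYP-D3(BJ)/def2-SVP in the gas phase. With the low modes treated as well, the figure is a barrier of 34.3 kcal/mol in free energy (low modes after Grimme, 1 M) above the separated molecules at ωB97M-V/def2-TZVP//B3LYP-D3(BJ)/def2-SVP in the gas phase.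

Are these figures tied to one level? One set of structures, the saddle point and the minima on both sides as optimised at B3LYP-D3(BJ)/def2-SVP, gives a barrier in electronic energy above the separated molecules in the gas phase of 16.4 kcal/mol at B3LYP-D3(BJ)/def2-SVP, 17.0 kcal/mol at M06-2X/6-31G(d), 21.0 kcal/mol at ωB97X-D/6-311+G(d,p) and 20.6 kcal/mol at ωB97M-V/def2-TZVP. How far does each level stray from the geometry's own? Set against B3LYP-D3(BJ)/def2-SVP, M06-2X/6-31G(d)//B3LYP-D3(BJ)/def2-SVP moves the barrier, counted from the separated molecules, by 0.6 kcal/mol: the two values count as about the same; both barriers are in electronic energy in the gas phase. In the other case, set against B3LYP-D3(BJ)/def2-SVP, ωB97X-D/6-311+G(d,p)//B3LYP-D3(BJ)/def2-SVP raises the barrier, counted from the separated molecules, by 4.6 kcal/mol; both barriers are in electronic energy in the gas phase.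

Where does the step lead? The path closes with a reaction energy that comes to -28.0 kcal/mol in electronic energy between the minima at the two ends of the path at ωB97M-V/def2-TZVP//B3LYP-D3(BJ)/def2-SVP in the gas phase. The same path carries a reaction energy that comes to -22.2 kcal/mol in electronic energy between the minima at the two ends of the path at B3LYP-D3(BJ)/def2-SVP in the gas phase. The step also has a reaction energy that comes to -32.0 kcal/mol in electronic energy between the separate, relaxed molecules of the two sides at ωB97M-V/def2-TZVP//B3LYP-D3(BJ)/def2-SVP in the gas phase. The blind forecast of -18.0 kcal/mol for the reaction energy in electronic energy between the separate, relaxed molecules of the two sides at ωB97M-V/def2-TZVP//B3LYP-D3(BJ)/def2-SVP in the gas phase lies 14.0 kcal/mol over the calculated value.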